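The reaction as drawn, `CO[C:7](C)=[C:2]=O.COCC[CH:3]=[O:8]>>COCC[C@H:3]1[C@@:7](C)(OC)[C:2](=O)[O:8]1`, puts a methoxy group and a methyl group on C7 of the ketene and a methoxyethyl chain on C3 of the aldehyde. C7 bears no hydrogen: its two groups and its double bond to C2 are all it has. C2 is the central carbon of the ketene, with one double bond to C7 and a second to its own oxygen. C3 carries one hydrogen, the chain and a double bond to O8. Two methylene groups separate C3 from the ether oxygen of the chain, and that oxygen keeps both of its bonds as drawn. The methoxy group on C7 likewise stays intact.

The product, `COCC[C@@H:3]1[O:8][C:2](=O)[C@:7]1(C)OC`, is a lactone with a four-membered ring. Its ring runs from C3 to C7, on to C2, on to O8 and back to C3. Setting this beside the two reactants gives the bookkeeping of the step. C7-C3 forms, joining the two carbon skeletons. C2-O8 forms, joining the ketene carbon to the aldehyde oxygen. C7-C2 drops to a single bond, and C3-O8 drops to a single bond. C2 keeps its double bond to the ketene oxygen, which becomes the lactone carbonyl group. C7 ends with four neighbours: the methyl group, the methoxy group, C2 and C3. C3 also ends with four: its hydrogen, the chain, C7 and O8. Both carbons are stereocentres in the product as drawn, and the drawing fixes the configuration at each. The product holds every atom of both reactants, no hydrogen moves, and all four bond changes belong to the same step. How high is the barrier of this step?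

Each number in a solvent rests on single points at the gas-phase geometries, in electronic energy at B3LYP-D3(BJ)/def2-SVP, and is set against the gas phase; the barrier is counted from the complex of the two partners; up to 0.5 kcal/mol counts as about the same. For this saddle point the calculation gives a barrier of 19.2 kcal/mol in the gas phase. In acetonitrile the conductor-like model lowers the barrier by 2.0 kcal/mol and SMD lowers it by 2.1 kcal/mol. In toluene the conductor-like model lowers the barrier by 1.1 kcal/mol and SMD lowers it by 0.9 kcal/mol. Of the two solvents in the conductor-like model, acetonitrile gives the lower barrier, by 0.9 kcal/mol. Charges are IAO charges. The labelled atoms are C7 and C2 of the ketene and C3 and O8 of the aldehyde as drawn; C7-C3 and C2-O8 form between them, and C7-C2 and C3-O8 each drop to a single bond. At the transition state the labelled atoms bear 0.11 e less charge, signs aside, than at the reactant end of the path. Take 100 steps computed alike whose labelled atoms bear over 0.10 e less charge, signs aside, at the transition state: acetonitrile in the conductor-like model lowers the barrier in 31 of them, leaves it about the same in 36 and raises it in 33; this step is among the 31 with the lower barrier; in SMD acetonitrile lowers this step's barrier.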